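Student: In this reaction, which of the two new carbon-carbon bonds has come further at the transition state, and how high is the climb?

Tutor: Start from the drawing: `CN(C)[c:4]1nc[cH:3][n:7][n:2]1.FC(F)(F)C[C:9]#[CH:5]>>CN(C)[c:4]1nc[cH:3][cH:5][c:9]1CC(F)(F)F.[N:7]#[N:2]`. Here partner A is `CN(C)[c:4]1nc[cH:3][n:7][n:2]1`, which bears N2, C3, C4 and N7, and partner B is `[CH:5]#[C:9]CC(F)(F)F`, which bears C5 and C9. As drawn, from left to right, this step is a Diels-Alder reaction of a triazine or pyridazine with an alkyne in which dinitrogen leaves in the same kinetic step. From the saddle point the path followed at this level leads down to the aromatic ring and dinitrogen and passes the bicyclic adduct's geometry without stopping at a minimum.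

Now read the structures. The ring of partner A has six atoms: C4, a ring nitrogen, an unlabelled carbon, C3, N7 and N2, and then back to C4. C4 carries the dimethylamino group, and C3 carries a hydrogen. In partner B, C5 is the alkyne end with its hydrogen, and C9 carries a methylene linked to a trifluoromethyl group. Two bonds form, C4-C9 and C3-C5. Two bonds break, C4-N2 and N7-C3, and N2 and N7 leave as dinitrogen. So the carbon with the dimethylamino group meets the carbon with the side chain, while the other new bond joins two carbons that each hold a hydrogen.

Do the two new bonds grow at one pace? Look at the saddle point: C3-C5 at the transition state, 1.91 Å, is shorter than C4-C9, 2.43 Å. And the ring bonds that must break? Partner A has a C4-N2 distance of 1.36 Å at the reactant end of the path and an N7-C3 distance of 1.33 Å. At the saddle point, C4-N2 at the transition state, 1.39 Å, and N7-C3, 1.40 Å, are about the same.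

How far has each bond come? For this question, charges are IAO charges and bond orders are Wiberg bond orders in the IAO basis, at B3LYP-D3(BJ)/def2-SVP. Among the new bonds, C4-C9 stands at 17% of its change in bond order at the transition state, and C3-C5 stands at 35% of its change in bond order. Among the breaking bonds, C4-N2 stands at 9% of its change in bond order, and N7-C3 stands at 20% of its change in bond order. That settles your first question: at the transition state, C4-C9 is less advanced than C3-C5. For the ring bonds, along the path C4-N2 lags behind C3-C5, and along the path C3-C5 changes before N7-C3.

Where on the way from reactants to products does this point lie? Over the four bonds, the four forming and breaking bonds have made 20% of their change in bond order on average at the transition state, and the transition state is early. The overall shape is plain too: the path runs in two stages through a single transition state, with no minimum between them.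

Which partner gives electrons? At this point, partner A has given up 0.03 e of charge at the transition state, and partner B has taken up 0.03 e of charge at the transition state.

Now your second question, the height of the climb. Note the convention: unless something else is named, barriers are counted from the complex of the two partners and given in electronic energy, in the gas phase, at B3LYP-D3(BJ)/def2-TZVP//B3LYP-D3(BJ)/def2-SVP. The calculation gives a barrier that comes to 30.7 kcal/mol above the complex of the two partners, in electronic energy at B3LYP-D3(BJ)/def2-TZVP//B3LYP-D3(BJ)/def2-SVP in the gas phase.

What does it cost to bend each partner into shape? Here, the electronic distortion energy of partner A at B3LYP-D3(BJ)/def2-SVP in the gas phase, 20.2 kcal/mol, is larger than that of partner B, 14.6 kcal/mol.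

And where does the step end? It ends with a reaction energy of -84.7 kcal/mol between the minima at the two ends of the path, in electronic energy at B3LYP-D3(BJ)/def2-TZVP//B3LYP-D3(BJ)/def2-SVP in the gas phase.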